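Which groups sit on the reacting atoms? The step is drawn as `c1csc([C:5]#[CH:1])c1.C[B:4](C)[Cl:9]>>C[B:4](C)/[C:5](c1cccs1)=[CH:1]\[Cl:9]`. At C5, one end of the alkyne, stands a thiophene ring, attached through the ring carbon next to sulfur. At C1, the other end, stands one hydrogen. B4 carries two methyl groups and Cl9.

The step drawn here, read from left to right, is a haloboration of an alkyne, boron and the halogen adding to one side over four centres.

What is each molecule? On the left stand two: a terminal alkyne, ethynylthiophene, and chlorodimethylborane. On the right stands one molecule, an alkene whose two double-bonded carbons are C5 and C1.

Which bonds are new, and which are gone? C5-B4 forms and C1-Cl9 forms, while B4-Cl9 breaks: Cl9 passes from B4 to C1. C5-C1, a triple bond on the left, is a double bond on the right.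

What stands at each alkene carbon of the product? C5 holds the dimethylboryl group and the thiophene ring, and C1 holds Cl9 and its hydrogen. As drawn, B4 and Cl9 stand on the same side of the double bond.

The energies are electronic, in the gas phase; both levels are run on one set of geometries, from B3LYP-D3(BJ)/def2-SVP; reaction energies are differences between the separate, relaxed molecules of the two sides. The reaction energy of this step is -13.7 kcal/mol at B3LYP-D3(BJ)/def2-SVP, -10.6 kcal/mol at B3LYP-D3(BJ)/def2-TZVP, a shift of +3.1 kcal/mol. For this class (62 counted steps), the median shift is +3.1 kcal/mol and eight of ten fall between +2.4 kcal/mol and +4.0 kcal/mol; among those counted, this step lies inside that span. On a further step of the class, the reaction energy at B3LYP-D3(BJ)/def2-TZVP is estimated as the one at B3LYP-D3(BJ)/def2-SVP plus 3.1 kcal/mol, usually to within 0.9 kcal/mol, that span's farthest reach from its median; the margin is on the shift between the two levels alone, not on how accurate either level is. On this step -13.7 kcal/mol plus 3.1 kcal/mol gives -10.6 kcal/mol, which is the value computed at B3LYP-D3(BJ)/def2-TZVP to the tenth.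

How often such an estimate holds was counted on some computed cases of the class; for further cases it may hold less often.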